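Begin at the reactant end of the path, before any bond has started to change, and look at the reaction as drawn: `O=C(C(F)(F)F)[C@@H:1]1[CH:8]=[CH:3][CH2:9][O:5][S@:6]1=O>>O=C(C(F)(F)F)/[CH:1]=[CH:8]\[CH:3]=[CH2:9].O=[S:6]=[O:5]`. The step drawn here, read from left to right, is a retro-hetero-Diels-Alder loss of sulfur dioxide from a sultine to a diene.

What do you have on the left? One molecule, `O=C([C@@H:1]1[CH:8]=[CH:3][CH2:9][O:5][S@:6]1=O)C(F)(F)F`, built on a ring of six atoms: C1, C8, C3, C9, O5 and S6. Walk round that ring with me. C1 is bonded to S6 and to C8, and it carries one hydrogen. C8 and C3 share the ring's one carbon-carbon double bond, and each of them carries one hydrogen. C9 is a methylene group between C3 and O5. O5 links C9 to S6, and S6 is bonded back to C1. The sulfur S6 also carries a second oxygen outside the ring, joined to it by a double bond.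

What sits on the reacting atoms? On C1 stands a carbonyl group, and the carbon of that carbonyl group carries a trifluoromethyl group. C1 is the one ring carbon with a group other than hydrogen on it. The carbonyl group is thus next to S6 and next to C8 as drawn.

Which bonds go? Two single bonds of the ring are the ones to watch: C1-S6 breaks, and C9-O5 breaks. What becomes of the carbons? C1-C8 rises to a double bond, C3-C9 rises to a double bond, and C8-C3 drops to a single bond. The four carbons C1, C8, C3 and C9 leave as an open chain, the diene `[CH2:9]=[CH:3]/[CH:8]=[CH:1]\C(=O)C(F)(F)F`, with the carbonyl group and its trifluoromethyl group on C1.

And the sulfur? S6 leaves with O5 and its other oxygen as sulfur dioxide, `O=[S:6]=[O:5]`, and O5-S6 rises to a double bond. One molecule goes in, two come out, and no pair of atoms that starts apart ends up bonded.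

At the saddle point the reacting atoms form a ring of six atoms, and the shape is endo and s-cis: the carbonyl group on C1 has its oxygen on the same side of its bond to C1 as the forming double bond C1-C8.

A bond's progress is the share made of its change in Wiberg bond order from end to end of the path; the energies, electronic, in the gas phase, at B3LYP-D3(BJ)/def2-SVP, count from the minimum at the reactant end of the path. 16.3 kcal/mol up to the saddle point, +5.4 kcal/mol from end to end of the path. At the saddle point C1-S6 measures 2.52 Å (bond order 0.26) and C9-O5 measures 1.90 Å (bond order 0.44). On the mean the two breaking bonds have come 59% of their way at the saddle point; the 276 steps of its class computed alike show a median of 55%, eight of ten between 53% and 57%: this step lies over the upper end of that span. These steps split at their median reaction energy, +7.3 kcal/mol: the less uphill half has its saddle points at a median of 54%, the other half at 56%: in this class the bonds have come less far at the saddle points of the less uphill steps; this step is of the less uphill half. Over 167 classes computed alike the classes' saddle points lie at a median of 26% in the most downhill third of the classes, by their median reaction energies (-107.9 kcal/mol to -35.0 kcal/mol), of 39% in the middle third and of 51% in the third at the uphill end (-7.8 kcal/mol to +38.4 kcal/mol); this step's class, at +7.3 kcal/mol, stands in the last third; for related steps textbooks know this direction, the more downhill the earlier the saddle point, as the Hammond postulate. On a next step of this step's class allow for 2 points to either side of the class's median: eight of ten or more of its steps lie within that; less far the less uphill that next step is.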